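Look at the molecule `N[CH:9]1[C:6](=O)[O:1][C:7]1=O` as it is drawn. You see a ring of four atoms: C9, C6, O1 and C7. C9 carries the amino group and one hydrogen. C6 and C7 each carry a carbonyl oxygen outside the ring, and O1 sits between them as the ring oxygen. With labels the step reads `N[CH:9]1[C:6](=O)[O:1][C:7]1=O>>N[CH:9]=[C:6]=O.O=[C:7]=[O:1]`.

What must happen to the ring? C9-C7 breaks and C6-O1 breaks. C9-C6 rises to a double bond, and C7-O1 rises to a double bond as well. The two fragments that leave are `NC=C=O`, which keeps the amino group, and `O=C=O`.

Which of the two breaking bonds would you let go ahead of the other? A forecaster who saw only the structures reasoned as follows. The forecaster argued that a stretching C9-C7 bond would pile negative charge on C9, where the amino group should sit poorly beside it. The forecaster thought that a stretching C6-O1 bond would spread the negative charge over O1 and the carbonyl oxygen on C7, while C6 would take on positive character. That positive character was mistakenly expected to be passed through C9 to the nitrogen lone pair, though C9 is saturated and the lone pair is not conjugated with C6; on that premise, the amino group should help this polarisation. The forecaster concluded that C6-O1 would change before C9-C7, and that the path would run in two stages over one saddle point. The transition state was expected to be central. For the height of the climb, the forecaster reasoned that the release of a very stable small molecule should keep the barrier down, and that the amino group should bring it down further.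

Now you can walk along the computed path. Two conventions come in here. For the energies, what follows is electronic energy at B3LYP-D3(BJ)/def2-SVP in the gas phase wherever nothing else is named, with each barrier counted from the minimum at the reactant end of the path. For the bonds, by bond order is meant the Wiberg bond order in the IAO basis, by charge the IAO charge.

Where do the two ring bonds stand near the start of the stretch? In the calculation, at 3% of the stretch of the path in which the bonds change the electronic energy at B3LYP-D3(BJ)/def2-SVP in the gas phase is 7.3 kcal/mol above the minimum at the reactant end of the path, with C9-C7 at 1.54 Å (bond order 0.88), C6-O1 at 1.50 Å (0.85).

Next, look for the top of the path. The calculation finds a barrier in electronic energy above the minimum at the reactant end of the path at B3LYP-D3(BJ)/def2-SVP in the gas phase that comes to 28.5 kcal/mol. A single-point energy on the same geometries yields a barrier in electronic energy above the minimum at the reactant end of the path at ωB97M-V/def2-TZVP//B3LYP-D3(BJ)/def2-SVP in the gas phase that comes to 32.4 kcal/mol. On the height, the blind forecast of 23.0 kcal/mol for the barrier in electronic energy above the minimum at the reactant end of the path at B3LYP-D3(BJ)/def2-SVP in the gas phase lies 5.5 kcal/mol under the calculated value.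

Where on the stretch does that top lie? The transition state comes at 59% of the stretch of the path in which the bonds change. As to its position, the blind forecast that the transition state would be central does not hold: judged by how far the bond changes have come, the transition state is late.

Which of the two bonds has gone further at the top? C6-O1 is further along than C9-C7 at the transition state. You can put markers on each bond: C6-O1 reaches half of its change at 33% of the stretch of the path in which the bonds change, and C9-C7 reaches half of its change at 62% of that stretch. Concerning the sequence of the two, the blind forecast that C6-O1 would change before C9-C7 along the path holds: along the path C9-C7 lags behind C6-O1.

Does that sequence split the path into separate parts? The forecast that the path would run in two stages does not hold: along the path the bonds change in one stage.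

Finally, look at the two ring bonds once again: at 76% of the stretch of the path in which the bonds change the electronic energy at B3LYP-D3(BJ)/def2-SVP in the gas phase is 24.6 kcal/mol above the minimum at the reactant end of the path, with C9-C7 at 2.01 Å (bond order 0.28), C6-O1 at 2.36 Å (0.08).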